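We begin with what sits on the reacting atoms in `C[N-:8][N+:9]#[C:3]c1ccc(F)cc1.CCO[C:7]#[CH:2]>>CCO[c:7]1[c:3](-c2ccc(F)cc2)[n:9][n:8](C)[cH:2]1`. C3 carries a phenyl ring with a fluorine on it, and a triple bond joins C3 to N9, which bears the formal positive charge. Next to N9 stands N8, with the formal negative charge and a methyl group. On the alkyne, C7 bears the ethoxy group through its oxygen, and C2 at the other end of the triple bond bears a hydrogen. Reading across to the product, we see two bonds that form, C3-C7 and N8-C2, and a ring that closes through N9. The ethoxy group ends up on the ring carbon next to the one with the fluorinated phenyl ring, and the methyl group stays on N8, now beside C2. The step drawn here, read from left to right, is a 1,3-dipolar cycloaddition of a nitrile imine to an alkyne.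

The saddle point and the minima on both sides come from optimisation at B3LYP-D3(BJ)/def2-SVP, and every other level we write up here is a single point on those structures. Two questions go on the board. How high is the barrier at the level of the geometry, and what does each of the other levels give on the same structures? Unless something else is named, an energy here is an electronic energy at B3LYP-D3(BJ)/def2-SVP in the gas phase and a barrier is counted from the separated molecules. The calculation starts us off with a 3.2 kcal/mol barrier in electronic energy above the separated molecules at B3LYP-D3(BJ)/def2-SVP in the gas phase.

Now the other levels, one basis set after another. On the same basis set, with the dispersion term removed, we have a 9.7 kcal/mol barrier in electronic energy above the separated molecules at B3LYP/def2-SVP//B3LYP-D3(BJ)/def2-SVP in the gas phase. The next single point yields a 6.1 kcal/mol barrier in electronic energy above the separated molecules at ωB97X-D/def2-SVP//B3LYP-D3(BJ)/def2-SVP in the gas phase. Then comes a 6.9 kcal/mol barrier in electronic energy above the separated molecules at ωB97M-V/def2-TZVP//B3LYP-D3(BJ)/def2-SVP in the gas phase. Turning to the remaining basis set, we write down an 8.4 kcal/mol barrier in electronic energy above the separated molecules at B3LYP/6-31G(d)//B3LYP-D3(BJ)/def2-SVP in the gas phase. The last entry on the board is a 1.9 kcal/mol barrier in electronic energy above the separated molecules at B3LYP-D3(BJ)/6-31G(d)//B3LYP-D3(BJ)/def2-SVP in the gas phase, beside a 7.5 kcal/mol barrier in electronic energy above the complex of the two partners at B3LYP-D3(BJ)/6-31G(d)//B3LYP-D3(BJ)/def2-SVP in the gas phase. One caution: in a basis of this size each partner borrows the other's basis functions once the two are close, which lowers the complex and the transition state by a few kcal/mol against the separated molecules (basis-set superposition).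

Now the reaction energies, in the same order of levels. The geometry's own level has a reaction energy that comes to -116.6 kcal/mol in electronic energy between the separate, relaxed molecules of the two sides at B3LYP-D3(BJ)/def2-SVP in the gas phase. Beside it we write a reaction energy that comes to -109.8 kcal/mol in electronic energy between the separate, relaxed molecules of the two sides at B3LYP/def2-SVP//B3LYP-D3(BJ)/def2-SVP in the gas phase. Next stands a reaction energy that comes to -125.4 kcal/mol in electronic energy between the separate, relaxed molecules of the two sides at ωB97X-D/def2-SVP//B3LYP-D3(BJ)/def2-SVP in the gas phase, and then a reaction energy that comes to -117.9 kcal/mol in electronic energy between the separate, relaxed molecules of the two sides at ωB97M-V/def2-TZVP//B3LYP-D3(BJ)/def2-SVP in the gas phase. The remaining basis set brings a reaction energy that comes to -109.7 kcal/mol in electronic energy between the separate, relaxed molecules of the two sides at B3LYP/6-31G(d)//B3LYP-D3(BJ)/def2-SVP in the gas phase and a reaction energy that comes to -116.5 kcal/mol in electronic energy between the separate, relaxed molecules of the two sides at B3LYP-D3(BJ)/6-31G(d)//B3LYP-D3(BJ)/def2-SVP in the gas phase.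

We now set the barrier at each level against the geometry's own, keeping to that order. For the level that differs by the dispersion term alone, at B3LYP-D3(BJ)/def2-SVP, in electronic energy, the D3(BJ) dispersion term lowers the barrier, counted from the separated molecules, by 6.5 kcal/mol. For the next level on our list, with B3LYP-D3(BJ)/def2-SVP as the reference, ωB97X-D/def2-SVP//B3LYP-D3(BJ)/def2-SVP gives a barrier, counted from the separated molecules, that is 2.9 kcal/mol higher, in electronic energy in the gas phase. With B3LYP-D3(BJ)/def2-SVP as the reference, ωB97M-V/def2-TZVP//B3LYP-D3(BJ)/def2-SVP gives a barrier, counted from the separated molecules, that is 3.7 kcal/mol higher, in electronic energy in the gas phase. Turning to the remaining basis set, with B3LYP-D3(BJ)/def2-SVP as the reference, B3LYP/6-31G(d)//B3LYP-D3(BJ)/def2-SVP gives a barrier, counted from the separated molecules, that is 5.2 kcal/mol higher, in electronic energy in the gas phase (this shift includes the effect of dropping the dispersion correction). Last on the board, with B3LYP-D3(BJ)/def2-SVP as the reference, B3LYP-D3(BJ)/6-31G(d)//B3LYP-D3(BJ)/def2-SVP gives a barrier, counted from the separated molecules, that is 1.3 kcal/mol lower, in electronic energy in the gas phase.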